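In `COC[C@H:7](C)[CH2:1][O:3][C:2](SC)=[S:9]>>COC[C:7](C)=[CH2:1].CS[C:2](=[O:3])[SH:9]`, the bond H7-S9 has to be made, and the bonds H7-C7 and C1-O3 have to be broken. As drawn, from left to right, this step is a Chugaev elimination.

Which molecule carries these bonds? The reactant is `COC[C@H:7](C)[CH2:1][O:3][C:2](=[S:9])SC`, an open-chain xanthate ester. Its thiocarbonyl carbon C2 bears three groups: the doubly bonded sulfur S9, a methylthio group and the oxygen O3. From O3 the chain runs to the methylene carbon C1, and C1 is bonded to C7.

What sits at C7? This carbon is a stereocentre with four different groups: H7, C1, a methyl group and a methoxymethyl group. H7 is the one hydrogen on C7. The methyl and methoxymethyl groups stay on C7 throughout, and the methylthio group stays on C2.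

Where does the hydrogen end up, and how far is that along the chain? H7 ends up on S9, and in the reactant S9 lies four bonds from C7, by way of C1, O3 and C2. At the saddle point the reacting atoms form a ring of six atoms: H7, S9, C2, O3, C1 and C7.

What is new in the products? One molecule has become two. C7-C1 rises to a double bond, O3-C2 rises to a double bond, and C2-S9 drops to a single bond. The alkene is `[CH2:1]=[C:7](C)COC`, with C1 as its methylene end and the methyl and methoxymethyl groups on C7. The other product is `CS[C:2](=[O:3])[SH:9]`, in which C2 bears the carbonyl oxygen O3, the methylthio group and S9, and S9 now bears the former H7.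

Electronic energies in the gas phase, barriers from the reactant at its lowest located minimum; both levels on geometries from B3LYP-D3(BJ)/def2-SVP.

The barrier of this step: 39.8 kcal/mol at B3LYP-D3(BJ)/def2-SVP; 45.5 kcal/mol at ωB97M-V/def2-TZVP; the move, +5.7 kcal/mol. Among the 73 steps of its class computed alike the median move is +6.2 kcal/mol; between +5.4 kcal/mol and +7.7 kcal/mol lie eight of ten: this step lies inside that span. A next step of this class computed alike: its barrier at B3LYP-D3(BJ)/def2-SVP plus the class's median, give or take 1.5 kcal/mol, is what to expect at ωB97M-V/def2-TZVP: it held in eight of ten or more of these steps. For this step the sum is 46.0 kcal/mol and the barrier at ωB97M-V/def2-TZVP 45.5 kcal/mol: 0.5 kcal/mol apart, within the allowance; taken as it is, the barrier at B3LYP-D3(BJ)/def2-SVP misses that at ωB97M-V/def2-TZVP by 5.7 kcal/mol; this step is one of the 73 steps counted.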